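The first thought on looking at `CO/[CH:8]=[CH:4]/CCC/[CH:5]=[CH:7]/[CH:6]=[CH:1]/F>>CO[C@@H:8]1[C@H:4]2CCC[C@H:5]2[CH:7]=[CH:6][C@H:1]1F` is that a single open chain has to close on itself. As drawn, from left to right, this step is an intramolecular Diels-Alder reaction.

Read the left side as a chemist reads any scheme. Four carbons in a row, C5, C7, C6 and C1, carry two double bonds, and the fluorine stands on the end atom C1. Farther along the chain sits a separate double bond between C4 and C8, with the methoxy group on C8. Three methylene groups join C4 to C5, and that short link is what makes the partners one molecule. Two new bonds form, C5-C4 and C1-C8. In the same step C7-C6 rises to a double bond, while C5-C7, C6-C1 and C4-C8 each drop to a single bond. The product as drawn holds a five-membered ring fused to a six-membered ring, and the path taken up here has a cis ring fusion.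

Before any calculation, a forecaster worked from these drawings alone. The forecaster reasoned that the methoxy group made the C4-C8 double bond electron rich. It thought the fluorine on C1 would do little to activate the four-carbon unit toward such a partner. The pairing should therefore be somewhat mismatched, and the barrier should sit above that of a well-matched pair. The short link should pay part of that cost back by holding the reacting ends in reach of each other. From these points the forecaster guessed a figure for the barrier.

The forecaster expected the two forming bonds to differ in length. It reasoned that the short chain would hold C4 and C5 close and that C5-C4 should be the shorter bond. The forecaster thought C1-C8 would stay longer, with the fluorine and the methoxy group on its two carbons giving each other little help. Overall the transition state should be central between reactant and product.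

Now the calculation, beginning with the energy. Throughout, unless something else is named, barriers are counted from the reactant at its lowest located minimum and given in electronic energy, in the gas phase, at ωB97M-V/def2-TZVP//B3LYP-D3(BJ)/def2-SVP. The climb to the transition state comes out as a 33.7 kcal/mol barrier above the reactant at its lowest located minimum, in electronic energy at ωB97M-V/def2-TZVP//B3LYP-D3(BJ)/def2-SVP in the gas phase. The blind forecast of 24.0 kcal/mol for the barrier in electronic energy above the reactant at its lowest located minimum at ωB97M-V/def2-TZVP//B3LYP-D3(BJ)/def2-SVP in the gas phase lies 9.7 kcal/mol under the calculated value. Once over the top, the path runs on to the bicyclic product, with a reaction energy that comes to -35.7 kcal/mol between the reactant and the product, each at its lowest located minimum, in electronic energy at ωB97M-V/def2-TZVP//B3LYP-D3(BJ)/def2-SVP in the gas phase.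

The geometry of the top of the climb is the next thing a synthetic chemist wants to see, starting with the bond that closes the five-membered ring. The optimised structure has C5-C4 at 2.18 Å at the transition state. On this distance, the forecast of 2.15 Å for C5-C4 is 0.03 Å shorter than the calculated value and counts as a hit. The other new bond stands at C1-C8 at 2.29 Å. The forecast of 2.40 Å for C1-C8 is 0.11 Å longer than the calculated value and counts as a hit. For comparison, the new bonds finish with C5-C4 at 1.55 Å at the product end of the path and C1-C8 at 1.53 Å.

Distances alone leave open how much bonding has shifted, and bond orders speak to that. Here the charges are IAO charges and the bond orders are of Wiberg's kind, in the IAO basis, at B3LYP-D3(BJ)/def2-SVP. The structure at the top carries a C5-C4 bond order of 0.40 at the transition state and a C1-C8 bond order of 0.32. Along the four-carbon unit stand a C7-C6 bond order of 1.40, a C5-C7 bond order of 1.43 and a C6-C1 bond order of 1.46. The double bond of the partner has a C4-C8 bond order of 1.43. Measured as progress, C5-C4 has covered 40% of the way to its product bond order, and C1-C8 has covered 33% of the way to its product bond order. On average the two forming bonds stand at 37% of their change in bond order. Along the path the bonds change in one stage. The blind forecast that the transition state would be central does not hold: the transition state is early.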